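In `CS[C:2](=[S:6])[O:1][c:8]1ccccc1C1OCCO1>>CS[C:2]([S:6][c:8]1ccccc1C1OCCO1)=[O:1]`, C8-S6 forms. C8-O1 breaks in the same step. C8 is the benzene ring carbon that holds O1 in the reactant and S6 in the product. O1 and S6 are both bonded to C2 on each side of the arrow, and C2 keeps its methylsulfanyl group. The chain of O1, C2 and S6 therefore stays intact as drawn, and the benzene ring ends up attached at its other terminus. The drawing also rearranges the bonding around C2: O1-C2 rises to a double bond, and C2-S6 drops to a single bond. The benzene ring carries a second ring on the neighbouring carbon, a five-membered ring with two oxygen atoms, and that ring appears unchanged on both sides of the arrow. As drawn, from left to right, this step is a 1,3 shift of an aryl group from oxygen to sulfur in O-aryl thiono compounds.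

How high does the saddle point between these two structures lie? From which point on the energy scale is that height taken? How does the figure respond when the same structures are treated at other levels of theory? And where does the step end relative to its start?

Here the level is ωB97M-V/def2-TZVP//B3LYP-D3(BJ)/def2-SVP in the gas phase, energies are told in electronic energy and a barrier is measured from the reactant at its lowest located minimum, save where something else is named. The step faces a barrier that comes to 41.9 kcal/mol in electronic energy above the reactant at its lowest located minimum at ωB97M-V/def2-TZVP//B3LYP-D3(BJ)/def2-SVP in the gas phase. One molecule goes in and one comes out. The reactant end of the path offers a starting point of its own, the minimum that the path reaches on that side. From there, the same saddle point carries a barrier that comes to 41.4 kcal/mol in electronic energy above the minimum at the reactant end of the path at ωB97M-V/def2-TZVP//B3LYP-D3(BJ)/def2-SVP in the gas phase.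

The next question concerns the method used for the energy, with the geometries held fixed. Level after level on the same structures (the saddle point and the minima on both sides, from B3LYP-D3(BJ)/def2-SVP), the barrier in electronic energy above the reactant at its lowest located minimum in the gas phase reads 40.7 kcal/mol at B3LYP-D3(BJ)/def2-SVP, 38.2 kcal/mol at B3LYP-D3(BJ)/def2-TZVP, 44.1 kcal/mol at M06-2X/6-311+G(d,p), 44.4 kcal/mol at M06-2X/def2-TZVP and 41.9 kcal/mol at ωB97M-V/def2-TZVP. The geometry's own level serves as the reference for three of these entries. For the first of them, set against B3LYP-D3(BJ)/def2-SVP, B3LYP-D3(BJ)/def2-TZVP//B3LYP-D3(BJ)/def2-SVP lowers the barrier, counted from the reactant at its lowest located minimum, by 2.5 kcal/mol; both barriers are in electronic energy in the gas phase. For the second, set against B3LYP-D3(BJ)/def2-SVP, M06-2X/6-311+G(d,p)//B3LYP-D3(BJ)/def2-SVP raises the barrier, counted from the reactant at its lowest located minimum, by 3.4 kcal/mol; both barriers are in electronic energy in the gas phase. For the third, set against B3LYP-D3(BJ)/def2-SVP, M06-2X/def2-TZVP//B3LYP-D3(BJ)/def2-SVP raises the barrier, counted from the reactant at its lowest located minimum, by 3.7 kcal/mol; both barriers are in electronic energy in the gas phase.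

What remains is where the step leads, with the benzene ring now bonded to S6. The step shows a reaction energy that comes to -12.5 kcal/mol in electronic energy between the minima at the two ends of the path at B3LYP-D3(BJ)/def2-SVP in the gas phase. The step has a reaction energy that comes to -14.4 kcal/mol in electronic energy between the minima at the two ends of the path at ωB97M-V/def2-TZVP//B3LYP-D3(BJ)/def2-SVP in the gas phase.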